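Two drawn bonds are at stake in `C1N(CCN(CCCCN2C(=O)[C@H]3[C@H]([C@@H]4CCC[C@H]3C=C4)C2=O)C1)c1cnc[c:6]([Cl:1])n1.[c:3]1([O-:7])ccc(F)cc1>>C1C[C@@H]2C=C[C@H](C1)[C@@H]1[C@H]2C(N(C1=O)CCCCN1CCN(c2n[c:6](cnc2)[O:7][c:3]2ccc(F)cc2)CC1)=O.[Cl-:1]`: C6-O7 forms and C6-Cl1 breaks.

As drawn, the step is an attack of an anionic nucleophile at an aromatic carbon that bears a halogen.

Now the neighbourhood of those atoms. The aromatic ring of the substrate has six atoms, two of them nitrogen. C6 carries Cl1, with a ring nitrogen on one side and a ring carbon bearing hydrogen on the other. That ring nitrogen has a second carbon neighbour, and this carbon bears a saturated ring with two nitrogens. A chain of four methylene groups links that saturated ring to an imide with its bridged rings, and the drawn bonds there stay as they are. On the other partner, O7 bears the negative charge and sits on C3 of the 4-fluorophenoxide, with fluorine on the ring carbon opposite C3.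

That leaves some plain questions. How close are O7 and C6 at the saddle, and how much of C6-Cl1 is left there? Which partner gives up electrons? How high is the climb, and where does the step end?

The saddle point has 1.81 Å for C6-O7 and 1.82 Å for C6-Cl1 at the saddle point. Beside that stand C6-Cl1 at 1.74 Å at the start of the path and C6-O7 at 1.36 Å at the product end of the path.

A second measure comes next: GFN2-xTB yielded both the charges and the Wiberg bond orders. The transition state carries C6-O7 with a bond order of 0.47 at the saddle point and C6-Cl1 with a bond order of 0.85. The other bond at O7 appears there as C3-O7 with a bond order of 1.22.

As for the flow of electrons between the two partners, the 4-fluorophenoxide has given up charge at the transition state, and the substrate has taken up charge at the transition state.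

Now the climb. The measure is gas-phase electronic energy, from the complex of both partners, unless said otherwise. OrbMol v2 (a neural network potential) supplied the geometries and energies. This step has a barrier that comes to 11.8 kcal/mol. For the step from left to right, the calculation gives a reaction energy of -24.5 kcal/mol between the two end minima, the products staying together as one complex. The path was followed from one starting conformer. The potential imitates ωB97M-V with def2-TZVPD. A fit to DFT on similar steps lowered the energy of the saddle point by three tenths of a kcal/mol.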